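At the reactant end of the path, before any bond has started to change, the whole step stands as drawn: `C[C@@H:8]([C:2](c1ncco1)=[O:7])[Si:3](C)(C)C>>C/[CH:8]=[C:2](/c1ncco1)[O:7][Si:3](C)(C)C`. As drawn, from left to right, this step is a 1,3-shift of a silyl group from carbon to oxygen.

What is the starting molecule? It is the ketone `C[C@@H:8]([C:2](=[O:7])c1ncco1)[Si:3](C)(C)C`. Its carbonyl carbon, C2, carries O7 by a double bond and has two other neighbours: C8 on one side and a heterocycle on the other. C8 is a stereocentre as drawn. Its four substituents are a hydrogen, a methyl group, the trimethylsilyl group, attached through Si3, and C2.

What is the heterocycle? It is an oxazole, a five-membered ring of three carbons, one nitrogen and one oxygen. It is attached through the ring carbon that stands between its nitrogen and its oxygen, and that carbon is the direct neighbour of C2.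

What do the silicon and the carbonyl oxygen carry? Si3 bears three methyl groups, and its fourth bond goes to C8. O7 has C2 as its one neighbour in the reactant.

What is the product? It is the silyl enol ether `C/[CH:8]=[C:2](\[O:7][Si:3](C)(C)C)c1ncco1`. C8 and C2 are now joined by a double bond. C8 bears its hydrogen and its methyl group, and it is a stereocentre no longer. C2 bears the oxazole and O7, and O7 now bears the trimethylsilyl group. As drawn, the methyl group on C8 stands on the same side of the double bond as O7, and on the opposite side from the oxazole.

Which bonds change between these two structures? Si3-O7 forms and Si3-C8 breaks, and these are the one bond made and the one bond lost. C8-C2 rises to a double bond. C2-O7 drops to a single bond. The three methyl groups on Si3, the methyl group and the hydrogen on C8, and the oxazole all keep the bonds they have.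

Where between these two structures does the saddle point lie, and where does this step stand among the others of its class?

Counted from the minimum at the reactant end of the path, the energies are electronic, at B3LYP-D3(BJ)/def2-SVP in the gas phase; how far a bond has come is measured by the share made of its change in Wiberg bond order from end to end of the path. The step has a barrier of 39.0 kcal/mol and a reaction energy of -11.8 kcal/mol. At the saddle point Si3-O7 measures 2.03 Å (bond order 0.35) and Si3-C8 measures 2.33 Å (bond order 0.34). 52%: so far, on the mean, the two forming and breaking bonds have come at the saddle point; over 56 steps of the class, computed alike, the median is 54%, and the middle eight tenths run from 52% to 55%: this step lies at the lower edge of that span, within a point of its end. Cut in two at their median reaction energy, -7.7 kcal/mol, these steps stand so: the more downhill half has its saddle points at a median of 54%, the other half at 54%: within a point of each other: in this class the two halves do not part; this step is of the more downhill half. Its class beside two others computed alike, in the order of their median reaction energies; each gives that median and the median of how far the bonds have come at the saddle points: 205 steps of the kind a Curtius rearrangement: -47.6 kcal/mol, 34%; this step's own class, 56 steps: -7.7 kcal/mol, 54%; 159 steps of the kind a loss of dihydrogen from a five-membered ring (a 1,4-elimination across the ring): +9.0 kcal/mol, 47%. Within 2 points of the median of this step's class: there lie eight of ten or more of its steps, and so much a next step of the class has to allow for. At the more reliable ωB97M-V/def2-TZVP the median reaction energy for the Curtius rearrangement would be about -56 kcal/mol in place of -47.6 kcal/mol.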